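Groups first, as drawn in `C=CC[N+:7](=[CH2:4])[O-:1].C[C:2]1=[CH:8]C1>>C=CC[N:7]1[CH2:4][C@@H:8]2C[C@:2]2(C)[O:1]1`: an allyl group stands on N7, the atom between the two reacting ends of the nitrone `C=CC[N+:7](=[CH2:4])[O-:1]`, and those ends are C4, a methylene carbon, and O1. In the methylcyclopropene `C[C:2]1=[CH:8]C1`, a methyl group stands on C2, its double-bond partner C8 carries one hydrogen, and a ring methylene joins the two as the third member of a three-membered ring.

As drawn, from left to right, this step is a 1,3-dipolar cycloaddition of a nitrone to an alkene. The ring that holds the reacting double bond sits under the dipole's middle atom, and the group on that ring's reacting carbon points away from that atom.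

On the left side, N7 has a formal positive charge, O1 a formal negative charge, and N7 is doubly bonded to C4. The right side is the single neutral molecule `C=CC[N:7]1[CH2:4][C@@H:8]2C[C@:2]2(C)[O:1]1`, with no formal charges, built on a five-membered ring of N7, C4, C8, C2 and O1, and the three-membered ring is fused to it at C8 and C2. Two bonds are new: C4-C8 forms and O1-C2 forms. C4-N7 drops to a single bond, and C8-C2 drops to a single bond. In the product, C8 carries C4, C2, the ring methylene and its hydrogen. C2 carries O1, C8, the ring methylene and the methyl group. Both are stereocentres as drawn.

Both levels are run on one set of geometries, from B3LYP-D3(BJ)/def2-SVP; the energies are electronic, in the gas phase; by reaction energy is meant the difference between the separate, relaxed molecules of the two sides. This step's reaction energy is -56.8 kcal/mol at M06-2X/def2-TZVP and -59.4 kcal/mol at ωB97M-V/def2-TZVP: the reaction energy shifts by -2.6 kcal/mol. Within the class, over 482 counted steps, the shift has its median at -1.6 kcal/mol; -2.5 kcal/mol to -0.8 kcal/mol holds eight of ten; this step, not one of those counted, lies under that span. Given a further step of the class, the reaction energy at ωB97M-V/def2-TZVP is estimated as the one at M06-2X/def2-TZVP less 1.6 kcal/mol, give or take 0.9 kcal/mol (how far the span above reaches from its median); the margin tells how well the one level can stand in for the other in this class, not how accurate either is. Worked on this step, -56.8 kcal/mol less 1.6 kcal/mol makes -58.4 kcal/mol; the value computed at ωB97M-V/def2-TZVP is -59.4 kcal/mol; 1.0 kcal/mol apart, outside the margin.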